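How high is the barrier of the step `C=[CH:5][C:7](=C)C.C[NH:1]C>>C=[C:7](C)[N:1](C)C.C=[CH2:5]`, and what does each level of theory give for it?

H1-C5 forms and N1-C7 forms, while N1-H1 breaks and C7-C5 breaks. In `C=[CH:5][C:7](=C)C`, C7 carries a methyl group, a methylene end and C5, and C5 carries a methylene end of its own. In `C[NH:1]C`, N1 carries two methyl groups and H1. The structures of the two sides give the exchange of partners: `C=[C:7](C)[N:1](C)C` has N1 on C7, with the methyl group and the methylene end still in place, and C5 leaves in `C=[CH2:5]`, now bearing H1. At the saddle point the reacting atoms N1, H1, C5 and C7 form a ring of four atoms.

The saddle point and the minima on both sides were optimised at B3LYP-D3(BJ)/def2-SVP, and each other level is a single point on those structures. Three questions are open. How high is the barrier at the level of the geometry? What do the other two levels give? How far does each of them stand from the level of the geometry, and in which direction?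

Unless something else is named, an energy here is an electronic energy at B3LYP-D3(BJ)/def2-SVP in the gas phase, and a barrier is counted from the separated molecules. For the level of the geometry, the calculation finds a 78.6 kcal/mol barrier in electronic energy above the separated molecules at B3LYP-D3(BJ)/def2-SVP in the gas phase. The second level, whose name lacks the dispersion suffix, yields an 86.7 kcal/mol barrier in electronic energy above the separated molecules at B3LYP/def2-SVP//B3LYP-D3(BJ)/def2-SVP in the gas phase. The third level, which carries another name and another basis set, comes out with an 80.5 kcal/mol barrier in electronic energy above the separated molecules at M06-2X/def2-TZVP//B3LYP-D3(BJ)/def2-SVP in the gas phase.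

Now the energy between the two sides of the step. The level of the geometry assigns a reaction energy of 3.3 kcal/mol in electronic energy between the separate, relaxed molecules of the two sides at B3LYP-D3(BJ)/def2-SVP in the gas phase. The second level assigns a reaction energy of 4.5 kcal/mol in electronic energy between the separate, relaxed molecules of the two sides at B3LYP/def2-SVP//B3LYP-D3(BJ)/def2-SVP in the gas phase. From the third level comes a reaction energy of 3.2 kcal/mol in electronic energy between the separate, relaxed molecules of the two sides at M06-2X/def2-TZVP//B3LYP-D3(BJ)/def2-SVP in the gas phase.

That leaves the barrier shifts, taken in the same order of levels. For the second level, in electronic energy in the gas phase, the change from B3LYP-D3(BJ)/def2-SVP to B3LYP/def2-SVP//B3LYP-D3(BJ)/def2-SVP raises the barrier, counted from the separated molecules, by 8.1 kcal/mol. For the third level, in electronic energy in the gas phase, the change from B3LYP-D3(BJ)/def2-SVP to M06-2X/def2-TZVP//B3LYP-D3(BJ)/def2-SVP raises the barrier, counted from the separated molecules, by 1.9 kcal/mol.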